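What does the step `NC(=O)/[C:5](O)=[C:7](/[NH2:3])[CH3:8]>>NC(=O)[C:5](O)([C-:7]=[NH2+:3])[CH3:8]` do to its atoms, and what do I allow for on its barrier?

C8-C5 forms and C8-C7 breaks: those are the two bonds to be made and broken. A class means here the same pattern of bonds that form, break or change their order, between the same elements; its members are steps of two public data sets, computed anew.

Take the reactant now. It is an open chain with no ring in it, and it is an enol and an enamine at once. The hydroxyl group and the amino group stand on the two ends of one double bond, C5-C7. C7 carries the amino group with N3 and the methyl carbon C8. C5 carries a hydroxyl group and the amide group, joined through the carbonyl carbon of that amide. The double bond thus has four substituents and no hydrogen on either of its carbons.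

The methyl group with C8 leaves C7 and ends on C5, its three hydrogens staying on it. In the same step C5-C7 drops to a single bond and C7-N3 rises to a double bond. No hydrogen changes its partner anywhere: N3 has two hydrogens on both sides of the arrow, the hydroxyl group stays on C5, and the amide group stands as drawn on both sides.

In the product, C5 has four single bonds, and the new one is to C8. C7 has two neighbours, C5 and N3, with no hydrogen and a formal negative charge, and N3 bears a formal positive charge. At the saddle point three of the four labelled atoms form a ring, and a bond that changes lies outside it.

Counted from the minimum at the reactant end of the path: electronic energies, gas phase, geometries from B3LYP-D3(BJ)/def2-SVP throughout. 66.1 kcal/mol at M06-2X/def2-TZVP, 64.7 kcal/mol at ωB97M-V/def2-TZVP: this step's barrier moves by -1.4 kcal/mol between the two. In its class, 116 steps computed alike, the same change comes to -0.3 kcal/mol in the median and to between -1.1 kcal/mol and +0.6 kcal/mol in eight of ten: this step lies under the lower end of that span. The class's median move, -0.3 kcal/mol, is small: what counts on a next step of this class computed alike is the allowance: the barrier at M06-2X/def2-TZVP with the median added came within 0.9 kcal/mol of the barrier at ωB97M-V/def2-TZVP in eight of ten or more of these steps. For this step the sum is 65.8 kcal/mol and the barrier at ωB97M-V/def2-TZVP 64.7 kcal/mol: 1.1 kcal/mol apart, outside the allowance; without the median added the miss is 1.4 kcal/mol; this step is itself among the 116 steps counted.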